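`[CH2:4]=[N+:7]=[N-:9].C[C:8]([N+](=O)[O-])=[CH2:1]>>C[C@@:8]1([N+](=O)[O-])[CH2:4][N:7]=[N:9][CH2:1]1`

`[CH2:4]=[N+:7]=[N-:9].C[C:8](C1CC1)=[CH2:1]>>C[C@@:8]1(C2CC2)[CH2:4][N:7]=[N:9][CH2:1]1`

Each of the two reactions drawn here, read from left to right, is a 1,3-dipolar cycloaddition of a diazo compound to an alkene.

In both the nitro member and the cyclopropyl member the adding molecule is diazomethane, with C4 as its methylene carbon, N7 as the central nitrogen bearing the formal positive charge and N9 as the terminal nitrogen bearing the formal negative charge. The alkene in both has C1 as a methylene end, doubly bonded to C8, and a methyl group on C8. Two bonds form: C4-C8 and N9-C1. C4-N7 drops to a single bond. C8-C1 drops to a single bond. No bond breaks as drawn. The one group that is changed is the second substituent on C8: a nitro group in the nitro member, a cyclopropyl ring in the cyclopropyl member. It stands directly on C8, an atom that gains a bond. Each product is a five-membered ring running C8, C4, N7, N9, C1, with a double bond between N7 and N9, and with C8 bearing the methyl group and the changed group.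

For either member a barrier is the height above the separated molecules; the level and the medium stay the same throughout: B3LYP-D3(BJ)/def2-SVP, in the gas phase; no structure is optimised anew for the other kind of energy: geometries and harmonic frequencies are those of B3LYP-D3(BJ)/def2-SVP; at 1.0 kcal/mol or less a gap counts as too close to call; 298.15 K and 1 atm, ideal gas, are the conditions of the free energies; two freely moving molecules have become one body at the saddle point, which trades translation and rotation for vibration, and the free energy counts this trade where the electronic energy does not.

In electronic energy the calculation gives 9.6 kcal/mol for the nitro member and 15.7 kcal/mol for the cyclopropyl member, a gap of 6.1 kcal/mol with the nitro member as the lower.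

The barriers in free energy are 23.7 kcal/mol for the nitro member and 29.3 kcal/mol for the cyclopropyl member, a gap of 5.6 kcal/mol with the nitro member as the lower.

The barriers move by +14.1 kcal/mol for the nitro member and by +13.6 kcal/mol for the cyclopropyl member between electronic energy and free energy; the cyclopropyl member's barrier less the nitro member's makes a gap of +6.1 kcal/mol before the change and of +5.6 kcal/mol after, a move of 0.5 kcal/mol.

Across 122 counted pairs of 139 reactions in this class, a single barrier moves by a median of 13.7 kcal/mol, the gap of a pair by a median of 0.5 kcal/mol, signs left aside; eight of ten gaps keep within 1.0 kcal/mol; where the gap is called in electronic energy, in 102 pairs, the order holds in free energy in 99, turns in none and is too close to call in 3; this pair is one of those counted.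

Should a further pair of this class come up, the gap in free energy is usually found within 1.0 kcal/mol of the gap in electronic energy; a single barrier is another matter: its median move, 13.7 kcal/mol, is at least twice the gap's, 0.5 kcal/mol; the 1.0 kcal/mol comes from the spread of the gaps' moves and holds nothing of the error of the harmonic treatment.

This pair's own move of the gap, 0.5 kcal/mol, lies within the 1.0 kcal/mol of eight in ten; and the order stands: the lower barrier is the nitro member's in electronic energy and in free energy.

How often such an estimate holds was counted on some computed cases of the class; for further cases it may hold less often.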